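`CC[C:6]1=[CH:7][CH:8]=[CH:3]C1.C[N:4]=[CH2:2]`

Two bonds have to be made: C6-C2 forms and C3-N4 forms. Nothing is broken outright. Within the diene `CCC1=CC=CC1`, written with labels as `CC[C:6]1=[CH:7][CH:8]=[CH:3]C1`, C6-C7 drops to a single bond and C8-C3 drops to a single bond, while C7-C8 rises to a double bond. In the imine `[CH2:2]=[N:4]C`, C2-N4 drops to a single bond.

Where do the substituents stand? C6 carries the ethyl group, and N4 carries a methyl group. C2 is a methylene end. The carbon end of the imine thus meets the ethyl-bearing carbon of the diene, and the nitrogen meets C3.

What comes out? The product is `CC[C@:6]12[CH:7]=[CH:8][C@H:3](C1)[N:4](C)[CH2:2]2`, a bicyclic amine in which C6 and C3 are the bridgeheads. The saturated carbon of the old five-membered ring links them on one side. C7 and C8 link them on another, N4 and C2 on the last.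

What does the saddle point look like? The reacting atoms C6, C7, C8, C3, N4 and C2 form a ring of six atoms there, and the approach is endo. This geometry, like the minima on both sides of it, was optimised at B3LYP-D3(BJ)/def2-SVP in the gas phase. All other levels are single points on those structures.

How is the energy counted? By convention, what follows is electronic energy at B3LYP-D3(BJ)/def2-SVP in the gas phase wherever nothing else is named, with each barrier counted from the separated molecules.

How much does the barrier depend on the level named beside it? Which way does each change of level act, and by how much? Start with a change of basis set alone: set against B3LYP-D3(BJ)/def2-SVP, B3LYP-D3(BJ)/6-31G(d)//B3LYP-D3(BJ)/def2-SVP moves the barrier, counted from the separated molecules, by 0.2 kcal/mol, which counts as about the same, both in electronic energy in the gas phase.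

What happens with another functional in that second basis set? Here, set against B3LYP-D3(BJ)/def2-SVP, M06-2X/6-31G(d)//B3LYP-D3(BJ)/def2-SVP moves the barrier, counted from the separated molecules, by 0.8 kcal/mol, which counts as about the same, both in electronic energy in the gas phase.

And with the triple-zeta basis set? In that case, set against B3LYP-D3(BJ)/def2-SVP, M06-2X/def2-TZVP//B3LYP-D3(BJ)/def2-SVP raises the barrier, counted from the separated molecules, by 4.4 kcal/mol, both in electronic energy in the gas phase.

One level remains, which shares its basis set with the geometry. For it, set against B3LYP-D3(BJ)/def2-SVP, PBE0-D3(BJ)/def2-SVP//B3LYP-D3(BJ)/def2-SVP lowers the barrier, counted from the separated molecules, by 3.0 kcal/mol, both in electronic energy in the gas phase.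

How high, then, is the barrier itself at each level, taken in the same order? The calculation finds that, keeping the structures of the saddle point and of the minima on both sides as B3LYP-D3(BJ)/def2-SVP gave them, the barrier in electronic energy above the separated molecules in the gas phase is 16.0 kcal/mol at B3LYP-D3(BJ)/def2-SVP, 15.7 kcal/mol at B3LYP-D3(BJ)/6-31G(d), 16.8 kcal/mol at M06-2X/6-31G(d), 20.3 kcal/mol at M06-2X/def2-TZVP and 13.0 kcal/mol at PBE0-D3(BJ)/def2-SVP.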